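Notes to self, one step: `C/[CH:9]=[CH:1]/[CH:4]=[CH:8]/C.c1cc(C[CH:7]=[O:6])co1>>C[C@H:9]1[CH:1]=[CH:4][C@@H:8](C)[O:6][C@@H:7]1Cc1ccoc1`.

The forecaster's first thought on seeing these structures: a diene with a methyl group on each end should be somewhat electron-rich, and it should donate into the carbonyl group.

The step drawn here, read from left to right, is a hetero-Diels-Alder reaction of a diene with a heterodienophile.

Partner A is `C/[CH:9]=[CH:1]/[CH:4]=[CH:8]/C`, which bears C1, C4, C8 and C9, and partner B is `[O:6]=[CH:7]Cc1ccoc1`, which bears O6 and C7.

Reading the drawing before anything else. C9 and C8 are the two ends of the diene chain, and each carries a methyl group. C7 is the aldehyde carbon, O6 is its oxygen, and a methylene links C7 to the furan ring. The furan atoms carry no labels, so that ring is a bystander in the drawing. Two bonds form, C9-C7 and C8-O6, and they close a six-membered ring made of C9, C1, C4, C8, O6 and C7. Inside the old diene, C1-C4 rises to a double bond, while C9-C1 and C4-C8 drop to single bonds. C7-O6 drops to a single bond as well. The methyl groups stay on C9 and C8, and the methylene with its furan stays on C7.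

Back to the forecast. The forecaster reasoned that partner B would be a poor reaction partner for a diene. It argued that the furylmethyl group on C7 would be weakly donating and that no acid or activating group would polarise the carbonyl further. The barrier was expected to stand above that of an all-carbon case with an activated alkene. The forecaster thought the methyl groups at the forming bonds would push it up further.

For the geometry, the forecaster pictured C9 as the nucleophilic diene end and C7 as the electrophilic carbon. It concluded that C9-C7 would be the shorter forming bond and that C8-O6 would be the longer one. The forecaster reasoned that an exothermic reaction with long forming bonds would lean toward the reactants. It judged that there would still be enough bond development to call the transition state central.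

Now the calculation. The path has a single stage, and its saddle point has a single imaginary frequency of 507i cm-1. This is the exo path, and at the transition state the reacting atoms form a ring of six atoms.

Start with the carbon-carbon contact: the optimised structure has C9-C7 at 2.06 Å at the transition state. The forecast of 2.05 Å for C9-C7 came out 0.01 Å too short, which counts as a hit.

Next to it, the oxygen end shows C8-O6 at 2.02 Å. For the carbon-oxygen bond, the forecast of 2.35 Å for C8-O6 came out 0.33 Å too long.

The path ends with C9-C7 at 1.54 Å at the product end of the path and C8-O6 at 1.42 Å.

Bond orders come next, and the charges are IAO charges and the bond orders are of Wiberg's kind, in the IAO basis, at B3LYP-D3(BJ)/def2-SVP. The saddle point has a C9-C7 bond order of 0.47 at the transition state beside a C8-O6 bond order of 0.35. In the old diene chain there is a C1-C4 bond order of 1.46, a C9-C1 bond order of 1.37 and a C4-C8 bond order of 1.41. The carbonyl of partner B stands at a C7-O6 bond order of 1.42.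

Progress per bond: C9-C7 has made 48% of its change in bond order, and C8-O6 has made 37% of its change in bond order. The two forming bonds have made 43% of their change in bond order on average. The blind forecast that the transition state would be central holds: the saddle point is central.

Now the electrons. Partner A has given up 0.24 e of charge at the transition state, and partner B has taken up 0.24 e of charge at the transition state. The pair to compare on the oxygen is O6 with a charge of -0.38 e at the reactant end of the path and O6 with a charge of -0.47 e at the transition state. The matching pair on the diene end is C8 with a charge of -0.11 e at the reactant end of the path and C8 with a charge of 0.04 e at the transition state. On the frontier orbitals, the gap from the HOMO of partner B to the LUMO of partner A at B3LYP-D3(BJ)/def2-SVP, 5.7 eV, is larger than the gap from the HOMO of partner A to the LUMO of partner B at B3LYP-D3(BJ)/def2-SVP, 5.0 eV.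

Energies start here, and unless something else is named, an energy here is an electronic energy at ωB97M-V/def2-TZVP on geometries from B3LYP-D3(BJ)/def2-SVP in the gas phase and a barrier is counted from the separated molecules. Reaching the saddle point costs each partner something: the electronic distortion energy of partner A at B3LYP-D3(BJ)/def2-SVP in the gas phase, 27.9 kcal/mol, is larger than that of partner B, 17.1 kcal/mol. Against that stands an electronic interaction energy of -26.8 kcal/mol between the two distorted partners at the transition state at B3LYP-D3(BJ)/def2-SVP in the gas phase.

The overall balance of the step is a -26.8 kcal/mol reaction energy between the separate, relaxed molecules of the two sides, in electronic energy at ωB97M-V/def2-TZVP//B3LYP-D3(BJ)/def2-SVP in the gas phase.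

The climb shows up in two figures. One is a barrier of 18.3 kcal/mol above the separated molecules, in electronic energy at B3LYP-D3(BJ)/def2-SVP in the gas phase.

The figure to weigh is a barrier of 23.4 kcal/mol above the separated molecules, in electronic energy at ωB97M-V/def2-TZVP//B3LYP-D3(BJ)/def2-SVP in the gas phase. The blind forecast of 27.0 kcal/mol for the barrier in electronic energy above the separated molecules at ωB97M-V/def2-TZVP//B3LYP-D3(BJ)/def2-SVP in the gas phase came out 3.6 kcal/mol too high.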